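How high is the barrier when this palladium alkyl hands a hydrogen to its metal? Here is the step, from the alkyl complex to the bound alkene with its new hydride.

`[Pd:3](<-[P:6](c1ccccc1)(c1ccccc1)c1ccccc1)([C@H:5]([CH2:1]c1c(C(=O)Nc2cccc(c2)NC(=O)[C@@H]2COCC2)cccc1)C(=O)OC)[Br:4]>>[PdH:3]<-1(<-[P:6](c2ccccc2)(c2ccccc2)c2ccccc2)([Br:4])<-[CH:5](=[CH:1]1c1c(cccc1)C(Nc1cccc(NC([C@H]2CCOC2)=O)c1)=O)C(OC)=O`

The step is the loss of a beta hydrogen from a palladium alkyl to the metal. The ligands on Pd3 at the start include triphenylphosphine and bromide. Structures and energies are those of OrbMol v2, a neural network potential. In the drawing Pd3-H1 forms while C1-H1 breaks; C1 joins Pd3 as part of the bound alkene. Though it is not drawn, at the start H1 and C1 are already held by Pd3, an agostic contact. C5 carries a methyl ester, and C1 carries a benzene ring with an amide at its ortho position; that amide leads to a further benzene ring and on through another amide to a tetrahydrofuran ring. On Pd3, C5 lies opposite P6 at the start and the former H1 opposite Br4 at the end; rearranged forms were not examined. At the end the two groups on the bound alkene stand on one side of the double bond.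

A forecaster was given the drawing, the type of step and a note on the start, and no number. It reasoned that the agostic contact had already primed the start, with C1-H1 stretched and H1 near Pd3, so the barrier covered only the last transfer of hydrogen and should be small. The metal looked electron-poor enough to accept the hydrogen, and the site opposite the bromide seemed a good place for it, as the new hydride avoided sitting opposite the phosphine. The phosphine opposite C5 was thought to weaken Pd3-C5 and help that bond slip toward side-on attachment. The ester on C5 was judged to cost a little by strengthening the metal-carbon bond, but the forecaster counted on conjugation of the forming alkene with the ester and the aryl ring to ease the late part of the path. The two amides were set aside as having little direct effect, apart from possible weak contacts in the gas phase. Its picture of the saddle point was a moderately late, compact structure, with the hydrogen almost on the metal and C1-H1 well stretched.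

The calculation comes next, starting with the hydrogen in transit. C1-H1 goes from 1.19 Å in the reactant form to 1.66 Å at the transition state. The forecast of 1.45 Å for C1-H1 at the saddle came out 0.21 Å too short. At the transition state Pd3-H1 is 1.55 Å, in the product form 1.52 Å. On Pd3-H1 at the transition state the forecaster gave 1.60 Å, which is 0.05 Å too long. At the saddle point the angle C1-H1-Pd3 is 90°, in the product form 71°. Pd3-C1 is 2.31 Å in the reactant form and 2.28 Å in the transition state. Pd3-C5 passes from 2.04 Å in the reactant form to 2.15 Å in the transition state and to 2.27 Å in the product form. C5-C1 is 1.41 Å at the saddle, against 1.49 Å in the reactant form and 1.37 Å in the product form. At the transition state Pd3-P6 stands at 2.28 Å; it is 2.35 Å in the reactant form and 2.23 Å in the product form. Pd3-Br4 is 2.43 Å in the reactant form, 2.49 Å at the saddle and 2.53 Å in the product form.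

OrbMol v2 imitates ωB97M-V/def2-TZVPD, and a small network taught at this level on like steps corrected the electronic energies. With the geometry read, we can turn to the energies. Barriers count from the starting minimum, in gas-phase electronic energy, unless noted. The step climbs a 3.7 kcal/mol barrier in electronic energy. The path began from one initial conformer. For the barrier in electronic energy the guess was 5.0 kcal/mol, 1.3 kcal/mol too high. Thermal terms come from the uncorrected potential. The same saddle point carries a barrier that comes to 1.6 kcal/mol in free energy (298 K, one atmosphere, Grimme's treatment of low modes). Electronic energies contain no zero-point energy, and a hydrogen moves in this step. End minus start is 0.0 kcal/mol in electronic energy, too little to call one the lower. The free energy of the step at 298 K comes to -1.6 kcal/mol. This is a single step of the cycle, from a complex treated as already formed.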